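The structure is `C1CN([C@H]2CN(CC2)c2cc[c:6]([NH:7][C:2](=[O:1])[CH:8]3CC[O:3]C[CH2:4]3)c(C)c2)[C@H](C1)C`. At one end lies a pyrrolidine ring with a methyl group on the carbon beside its nitrogen. That nitrogen is bonded to a ring carbon of another pyrrolidine, whose own nitrogen sits on a benzene ring. Para to that attachment stands C6, and the ring carbon beside C6 carries a methyl group. C6 is bonded to N7, which also holds H7 and is joined to the carbonyl carbon C2. C2 bears O1 and C8, and C8 belongs to an oxane ring, with C4 as its ring neighbour and O3 as the ring oxygen. No bond forms or breaks: this is a rotation around the bond from carbon to nitrogen in an N-aryl amide. The moving part is therefore C2-N7, with the substituted benzene ring on one side and the oxane ring on the other. The origin of coordinates and energies is the neural network potential OrbMol v2. The drawing leaves several questions open. Which atom faces O1 at each end of the turn? What becomes of C2-N7 and of the bonds around N7 on the way? Does H7 stay in contact with O3? Do the groups on either side turn too? How much energy does the motion take?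

The account runs through the starting form, the top of the barrier and the final form. C6 and H7 trade places: C6 is on the side of O1 in the starting form, H7 in the final form. The dihedral angle O1-C2-N7-H7 is about 170° in the starting form, 64° at the top of the barrier and about 0° in the final form. The dihedral angle O1-C2-N7-C6 is about 0° in the starting form, -63° at the top of the barrier and about -170° in the final form. At the top of the barrier C6 and H7 straddle the carbonyl plane and lean toward O1. C2-N7 runs from 1.36 Å in the starting form to 1.44 Å at the top of the barrier and to 1.37 Å in the final form. In the starting form the angle sum at N7 is 359°, at the top of the barrier about 335°, in the final form 360°. In the starting form C2-C8 is 1.53 Å, at the top of the barrier 1.52 Å, in the final form 1.53 Å. At the top of the barrier the contact H7···O3 reads 2.8 Å; it is 2.0 Å in the starting form and 4.8 Å in the final form. OrbMol v2 stands in for ωB97M-V with def2-TZVPD. The group joined through C6-N7 turns as well, and the group joined through C2-C8 turns as well. In the starting form the dihedral angle N7-C2-C8-C4 is about 85°, at the top of the barrier 141°, in the final form about 180°. The zero is the starting form, in gas-phase electronic energy. The path crosses a 17.6 kcal/mol barrier. The path was traced from a single initial conformer. The end lies 2.6 kcal/mol above the start, and the same saddle point gives a barrier of 15.0 kcal/mol for the way back. Only one of the two ways over the top was followed.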